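`C[C:6](=O)[C@:2]1(C)[CH:3]=[CH:1][C:8](CC#N)=[CH:4]1`

I start with the ring. It has five carbons. C2 is the one ring carbon with four single bonds, and it carries two groups: a methyl group and an acetyl group, attached through its carbonyl carbon C6. C3 and C4 stand on either side of C2, each with one hydrogen. C3 is double-bonded to C1. C4 is double-bonded to C8. C8 carries the cyanomethyl group, and C1 carries one hydrogen. I write the step down as drawn: `C[C:6](=O)[C@:2]1(C)[CH:3]=[CH:1][C:8](CC#N)=[CH:4]1>>C[C:6](=O)[C@H:3]1[C:2](C)=[CH:4][C:8](CC#N)=[CH:1]1`.

As drawn, from left to right, this step is a [1,5]-sigmatropic shift of an acyl group around a cyclopentadiene ring.

I will need one convention for the bonds. The bond orders are of Wiberg's kind, in the IAO basis.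

Now I compare the two sides of the drawing. C6-C2 breaks. C6-C3 forms. One bond to the acetyl group is lost and one is made, so the group ends up on the neighbouring ring carbon. C3 keeps its hydrogen and now has four single bonds. C2 keeps its methyl group. C8 keeps the cyanomethyl group. The double bonds change places as well. C2-C4 rises to a double bond. C1-C8 rises to a double bond. C3-C1 drops to a single bond. C8-C4 drops to a single bond. That is the full list for the drawing, and I take it as my map.

Now I follow the path. The path runs in one stage. Where does the transition state lie? The transition state comes at 51% of the stretch of the path in which the bonds change. How far has the change in bond order gone at that point? The two forming and breaking bonds have made 49% of their change in bond order at the transition state, on average: by that measure (under 40% early, over 60% late) it is central; where it lies on the way, in per cent of the stretch, is another measure.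

Energies come next. Unless something else is named, an energy here is an electronic energy at B3LYP-D3(BJ)/def2-SVP in the gas phase, and a barrier is counted from the minimum at the reactant end of the path. I look at C6 and at its two partners, C3 and C2. 51% into the stretch of the path in which the bonds change, the electronic energy at B3LYP-D3(BJ)/def2-SVP in the gas phase stands at 18.3 kcal/mol above the minimum at the reactant end of the path; C6-C3 is 1.94 Å long (bond order 0.40), C6-C2 is 1.94 Å long (0.40).

How high is the barrier? In the calculation the climb comes out as an 18.3 kcal/mol barrier in electronic energy above the minimum at the reactant end of the path at B3LYP-D3(BJ)/def2-SVP in the gas phase. Beside it stands a 21.3 kcal/mol barrier in electronic energy above the minimum at the reactant end of the path at ωB97M-V/def2-TZVP//B3LYP-D3(BJ)/def2-SVP in the gas phase.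

I go on along the path and keep my eye on C6-C3 and C6-C2. 99% into the stretch of the path in which the bonds change, the electronic energy at B3LYP-D3(BJ)/def2-SVP in the gas phase stands at 2.2 kcal/mol above the minimum at the reactant end of the path; C6-C3 is 1.58 Å long (bond order 0.87), C6-C2 is 2.29 Å long (0.07).

The point at 99% of that stretch is not the path's end: its energy stands 5.2 kcal/mol above the minimum at the product end of the path. The calculation gives a -3.0 kcal/mol reaction energy in electronic energy between the minima at the two ends of the path at B3LYP-D3(BJ)/def2-SVP in the gas phase.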